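Two bonds to make and one to break: that is the job in `[N:8](=[CH:7]/c1sc(-c2sccc2C)c(C)c1)/c1ccc(cc1)F.[OH:10][C:9]([C@@H]1CCC[N:4]1[C:3]1CCCC[CH:1]=1)=O>>Fc1ccc([NH:8][C@@H:7]([C@@H:1]2CCCC/[C:3]2=[N+:4]2/CCC[C@H]2[C:9]([O-:10])=O)c2sc(c(C)c2)-c2sccc2C)cc1`. C7-C1 forms between the imine carbon and the enamine carbon, N8-H10 forms on the imine nitrogen, and H10-O10 breaks at the carboxylic acid. The substrate supplies C7 and N8; the cyclohexanone proline enamine supplies C1 and, on its acid group, H10. As drawn, the step is an addition of a proline enamine to an imine. The other bonds change to match: C3-C1 drops to a single bond, N4-C3 becomes double, and C7-N8 becomes single. In the product, N4 carries a positive charge and O10 a negative one, with both charges in the one molecule.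

How high is the barrier to this step? One saddle point can be quoted as several numbers, all correct. Which kind of energy is being quoted, and from which zero is it counted?

For the numbers below, numbers mean gas-phase electronic energy, counted from the isolated molecules, where nothing else is named. Behind both geometries and energies stands OrbMol v2 (a neural network potential).

Begin with the bare electronic energy. The computation finds a barrier that comes to 4.6 kcal/mol in electronic energy above the isolated molecules. The barrier belongs to a single initial conformer.

Now turn to free energy. Treating low modes after Grimme means that each vibration's entropy lies between that of a harmonic oscillator and that of a free rotor, closer to the rotor the softer the vibration, while zero-point energy and enthalpy stay harmonic. On this count, free energy (298 K, 1 atm, Grimme's treatment of low modes) instead of electronic energy lifts the barrier measured from the isolated molecules by 17.6 kcal/mol. The step then stands at a barrier that comes to 22.2 kcal/mol in free energy above the separated molecules.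

What about the zero itself? Two molecules offer two answers: count from the pair kept apart, or from the pair lying in contact. Counting from the complex of both partners instead of the separated molecules adds 13.8 kcal/mol to the electronic barrier. The same saddle point then carries a barrier that comes to 18.4 kcal/mol in electronic energy above the two partners' complex. Its free-energy counterpart is a barrier that comes to 20.3 kcal/mol in free energy above the complex of both partners.

The step has a reaction energy that comes to -3.0 kcal/mol in electronic energy from start to end of the path (a count that starts at the reactant complex). The potential was trained to match ωB97M-V in def2-TZVPD. The energy of the saddle point was lowered by three tenths of a kcal/mol, a correction fitted to DFT on similar steps. Zero-point energy is not part of the electronic energies, and a hydrogen moves in this step.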